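The forecaster reasoned that two neutral molecules must separate charge in this reaction: `c1(Br)cc(C[N:3]2C[C@H](CCC2)c2[nH]nnn2)cc(c1)F.C([CH2:1][Cl:6])(NC)=O>>CNC(=O)[CH2:1][N@@+:3]1(Cc2cc(F)cc(Br)c2)CCC[C@H](c2nnn[nH]2)C1.[Cl-:6]`. The change drawn is a halide displacement at carbon by a tertiary amine. What can be read from the drawing alone? On the left, N3 is the nitrogen of a six-membered ring and bears a benzyl group with fluorine and bromine on its aryl ring. The six-membered ring also carries a tetrazole ring. C1 carries chlorine and stands next to the amide carbonyl. On the right, N3 bears a positive formal charge and chloride stands alone. N3-C1 forms and C1-Cl6 breaks in the same step.

Two things have to be known: how high the barrier is, and how long both bonds are at the saddle point. What could be said before any calculation? The forecaster expected the amide carbonyl to make C1 more electrophilic. It reasoned that the amide N-H might lean toward the departing chloride. The forecaster thought the acidic tetrazole hydrogen could help as well. It judged the tertiary amine a good nucleophile. The forecaster assumed that the halogenated benzyl group would slightly reduce its donor strength. The forecaster also expected binding between the two reactants to be partly given up in the attack geometry, which would raise the barrier. The forecaster concluded that these effects would balance at a single value. For the bonds, the forecaster argued that separating charge should demand strong stretching of C1-Cl6. It expected N3-C1 to remain well short of full separation.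

Now to the calculation. Values are gas-phase electronic energy, measured from the complex of the two partners, unless said otherwise. Coordinates and energies stem from the neural network potential OrbMol v2. What is the barrier, then? The calculation arrives at a 34.8 kcal/mol barrier. The blind forecast of 22.0 kcal/mol for the barrier lies 12.8 kcal/mol under the calculated value. A single starting conformer stands behind the barrier.

What has to be known about the bonds at the transition state? Wiberg bond orders and charges are from GFN2-xTB. The saddle point carries a bond order of 0.39 for N3-C1 in the transition structure and a bond order of 0.47 for C1-Cl6.

And how long is the forming bond? The computed structure has N3-C1 of length 1.99 Å in the transition state, set against N3-C1 at 1.51 Å in the path's last minimum. The blind guess of 2.05 Å for N3-C1 at the saddle is 0.06 Å longer than the calculated value.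

There remains the breaking bond, and the question of how much it stretches. The reactant side has C1-Cl6 of length 1.78 Å at the start of the path, and the saddle point has C1-Cl6 at 2.35 Å at the saddle point. The forecast of 2.30 Å for C1-Cl6 is 0.05 Å shorter than the calculated value. The potential was built to copy ωB97M-V/def2-TZVPD.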